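Study note on one step, for later me. Bonds to make in `COC(=O)[CH:8]=[N+:7]=[N-:9].CS(=O)(=O)[C:2]#[N:4]>>COC(=O)[C@H:8]1[N:7]=[N:9][N:4]=[C:2]1S(C)(=O)=O`: C8-C2 and N9-N4, two new bonds, with none drawn as breaking. The step drawn here, read from left to right, is a 1,3-dipolar cycloaddition of a diazo compound to a nitrile.

Reading the left side: the ester group and one hydrogen stand on C8, which is double bonded to N7. N7 carries the plus charge and the terminal N9 carries the minus charge. On the other partner the methylsulfonyl group stands on C2, and C2 is triple bonded to N4. Joining C8 to C2 and N9 to N4 closes a ring of five atoms: C8, N7, N9, N4, C2. The three nitrogens lie in a row in that ring, N7, N9, N4, with C8 and C2 closing it through their new bond. On the right side C8-N7 drops to a single bond, and C2-N4 is drawn double, one bond down from the triple bond. N7-N9 is drawn double on both sides. Both formal charges are gone on the right side, while C8 keeps its hydrogen and its ester group, and C2 keeps the methylsulfonyl group.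

Conventions, for later me: the level is B3LYP-D3(BJ)/def2-SVP in the gas phase and the energies are given in electronic energy, unless something else is named; a barrier is counted from the complex of the two partners. The bond orders are of Wiberg's kind, in the IAO basis.

How high is the way over from the complex? The climb comes out as a barrier of 12.0 kcal/mol in electronic energy above the complex of the two partners at B3LYP-D3(BJ)/def2-SVP in the gas phase. Beside that stands a barrier of 16.3 kcal/mol in electronic energy above the complex of the two partners at ωB97M-V/def2-TZVP//B3LYP-D3(BJ)/def2-SVP in the gas phase.

Where does the transition state lie? The transition state comes at 38% of the stretch of the path in which the bonds change. Judged by how far the bond changes have come at the transition state, 33% on average (under 40% early, over 60% late), the transition state is early; the per cent of the stretch says where it lies on the way, which is another measure. The optimised transition state has the reacting atoms in a ring of five, and it is s-cis: the non-reacting carbonyl group on C8 has its oxygen on the same side of its bond to C8 as the double bond C8-N7.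

Do C8-C2 and N9-N4 change together or one after the other? Along the path C8-C2 changes before N9-N4. Pinning that down per bond: C8-C2 reaches half of its change at 40% of the stretch of the path in which the bonds change, while N9-N4 reaches half of its change at 67% of that stretch. Along the path the bonds change in one stage.

Now walk on along the path with C8-C2 and N9-N4 in view. 49% into the stretch of the path in which the bonds change, the electronic energy at B3LYP-D3(BJ)/def2-SVP in the gas phase stands at 9.7 kcal/mol above the complex of the two partners; C8-C2 is 1.74 Å long (bond order 0.68), N9-N4 is 2.36 Å long (0.33). Stay on N9-N4 for the next point. 99% into that stretch the energy stands at -3.7 kcal/mol; C8-C2 is 1.51 Å long (bond order 0.96), N9-N4 is 1.58 Å long (0.89).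

At 99% of that stretch the path is not yet at its end: the energy there lies 2.2 kcal/mol above the minimum at the product end of the path. The calculation gives a -5.9 kcal/mol reaction energy in electronic energy between the minima at the two ends of the path at B3LYP-D3(BJ)/def2-SVP in the gas phase.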